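`C[C:8](=[O:7])[O:2][CH2:1][CH2:3]C(F)(F)C(F)(F)F`

The ester oxygen O2 sits on the methylene carbon C1, and C1 is joined to C3. C3 carries the pentafluoroethyl group and the hydrogen H3. On the other side of O2 stands C8, which holds a methyl group and the carbonyl oxygen O7. The step as drawn is `C[C:8](=[O:7])[O:2][CH2:1][CH2:3]C(F)(F)C(F)(F)F>>C[C:8]([OH:7])=[O:2].FC(F)(F)C(F)(F)[CH:3]=[CH2:1]`.

Which bonds change? H3-O7 forms, while H3-C3 and C1-O2 break. C3-C1 gains double-bond character, O2-C8 rises to a double bond and C8-O7 drops to a single bond. H3, C3, C1, O2, C8 and O7 form a ring of six atoms at the transition state.

The step drawn here, read from left to right, is an ester pyrolysis (syn elimination of an acid from a carboxylic or carbonic ester).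

What height should that ring cost? The forecaster reasoned that C3 would take on some carbanion-like character as H3 departs. It expected the fluorinated group to stabilise that charge through inductive withdrawal. The forecaster expected C1 to develop some positive character, and it judged that effect to be the weaker of the two. The forecaster concluded that the barrier would be somewhat lower than that of a plain primary alkyl acetate.

And where should the products lie? The forecaster reasoned that trading the ester group for the acid would be roughly a wash. It expected the pentafluoroethyl group to give the new double bond no particular stabilisation. The forecaster concluded that the reaction energy would be positive.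

Now the height itself. Energies are given in electronic energy at ωB97M-V/def2-TZVP//B3LYP-D3(BJ)/def2-SVP in the gas phase, unless something else is named, and a barrier is counted from the reactant at its lowest located minimum. The calculation arrives at a barrier in electronic energy above the reactant at its lowest located minimum at ωB97M-V/def2-TZVP//B3LYP-D3(BJ)/def2-SVP in the gas phase that comes to 47.5 kcal/mol. The blind forecast of 43.0 kcal/mol for the barrier in electronic energy above the reactant at its lowest located minimum at ωB97M-V/def2-TZVP//B3LYP-D3(BJ)/def2-SVP in the gas phase was 4.5 kcal/mol too low.

Does the height stay put across methods? On the geometries optimised at B3LYP-D3(BJ)/def2-SVP, the saddle point's and those of the minima on both sides, the barrier in electronic energy above the reactant at its lowest located minimum in the gas phase comes to 45.1 kcal/mol at B3LYP-D3(BJ)/def2-SVP, 48.4 kcal/mol at B3LYP-D3(BJ)/6-31G(d), 49.4 kcal/mol at M06-2X/def2-TZVP, 44.7 kcal/mol at PBE0-D3(BJ)/def2-TZVP and 47.5 kcal/mol at ωB97M-V/def2-TZVP. One comparison keeps the functional: going from B3LYP-D3(BJ)/def2-SVP to B3LYP-D3(BJ)/6-31G(d)//B3LYP-D3(BJ)/def2-SVP, in electronic energy in the gas phase, raises the barrier, counted from the reactant at its lowest located minimum, by 3.3 kcal/mol. Two others bring in a new functional and basis set: going from B3LYP-D3(BJ)/def2-SVP to M06-2X/def2-TZVP//B3LYP-D3(BJ)/def2-SVP, in electronic energy in the gas phase, raises the barrier, counted from the reactant at its lowest located minimum, by 4.3 kcal/mol, and going from B3LYP-D3(BJ)/def2-SVP to PBE0-D3(BJ)/def2-TZVP//B3LYP-D3(BJ)/def2-SVP, in electronic energy in the gas phase, moves the barrier, counted from the reactant at its lowest located minimum, by 0.4 kcal/mol, which counts as about the same.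

What does a surrounding continuum do? Going from the gas phase to a conductor-like polarizable continuum model of acetonitrile at B3LYP-D3(BJ)/def2-SVP, in electronic energy, moves the barrier, counted from the reactant at its lowest located minimum, by 0.4 kcal/mol, which counts as about the same, and going from the gas phase to the SMD (solvation model based on density) continuum model of acetonitrile at B3LYP-D3(BJ)/def2-SVP, in electronic energy, moves the barrier, counted from the reactant at its lowest located minimum, by 0.4 kcal/mol, which counts as about the same. With the other solvent, going from the gas phase to a conductor-like polarizable continuum model of toluene at B3LYP-D3(BJ)/def2-SVP, in electronic energy, moves the barrier, counted from the reactant at its lowest located minimum, by 0.2 kcal/mol, which counts as about the same, and going from the gas phase to the SMD (solvation model based on density) continuum model of toluene at B3LYP-D3(BJ)/def2-SVP, in electronic energy, moves the barrier, counted from the reactant at its lowest located minimum, by 0.2 kcal/mol, which counts as about the same.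

Where does the step lead? The path ends with a reaction energy in electronic energy between the minima at the two ends of the path at ωB97M-V/def2-TZVP//B3LYP-D3(BJ)/def2-SVP in the gas phase that comes to 15.1 kcal/mol. The path also shows a reaction energy in electronic energy between the minima at the two ends of the path at B3LYP-D3(BJ)/def2-SVP in the gas phase that comes to 16.4 kcal/mol. The two sides show a reaction energy in electronic energy between the separate, relaxed molecules of the two sides at ωB97M-V/def2-TZVP//B3LYP-D3(BJ)/def2-SVP in the gas phase that comes to 18.9 kcal/mol. The blind forecast of 10.0 kcal/mol for the reaction energy in electronic energy between the separate, relaxed molecules of the two sides at ωB97M-V/def2-TZVP//B3LYP-D3(BJ)/def2-SVP in the gas phase was 8.9 kcal/mol too low.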